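`F/[CH:9]=[CH:2]/[CH:1]=[CH2:7].Brc1ccc(C[CH:6]=[O:8])cc1`

Start with what sits where. Fluorine is on C9, at one end of the chain C9, C2, C1, C7. The other end, C7, is a plain methylene end. On the other molecule, C6 is the aldehyde carbon. It carries its oxygen, O8, one hydrogen and a methylene link to a para-bromophenyl ring.

The step as drawn: `F/[CH:9]=[CH:2]/[CH:1]=[CH2:7].Brc1ccc(C[CH:6]=[O:8])cc1>>F[C@H:9]1[CH:2]=[CH:1][CH2:7][O:8][C@H:6]1Cc1ccc(Br)cc1`.

The step drawn here, read from left to right, is a hetero-Diels-Alder reaction of a diene with a heterodienophile.

Reading the drawing, two bonds form, C9-C6 and C7-O8, and a six-membered ring with one oxygen closes. C2-C1 rises to a double bond. C9-C2 and C1-C7 drop to single bonds, and C6-O8 drops to a single bond. The reacting atoms make a ring of six atoms in an endo transition state.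

How hard should this be? From these structures one would expect a reluctant pair. The forecaster reasoned that the strong and polar carbonyl pi bond would make the aldehyde a poor partner. It thought the fluorine would activate the diene only modestly. It expected no strong pull from the aldehyde carbon, with no electron-withdrawing group attached there. The forecaster expected the step to release energy, and it reasoned that the strong carbonyl pi bond would keep the gain below that of an all-carbon ring closure. It thought fluorine on a saturated carbon would add some stability.

Now for the numbers: what follows is electronic energy at ωB97M-V/def2-TZVP on geometries from B3LYP-D3(BJ)/def2-SVP in the gas phase, with each barrier counted from the separated molecules, wherever nothing else is named. The calculation arrives at a barrier that comes to 23.9 kcal/mol in electronic energy above the separated molecules at ωB97M-V/def2-TZVP//B3LYP-D3(BJ)/def2-SVP in the gas phase.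

The blind forecast of 33.0 kcal/mol for the barrier in electronic energy above the separated molecules at ωB97M-V/def2-TZVP//B3LYP-D3(BJ)/def2-SVP in the gas phase came out 9.1 kcal/mol too high.

How far does that number move when only the method changes? One set of structures, the saddle point and the minima on both sides as optimised at B3LYP-D3(BJ)/def2-SVP, gives a barrier in electronic energy above the separated molecules in the gas phase of 17.0 kcal/mol at B3LYP-D3(BJ)/def2-SVP, 19.6 kcal/mol at M06-2X/6-31G(d), 24.1 kcal/mol at M06-2X/def2-TZVP and 23.9 kcal/mol at ωB97M-V/def2-TZVP.

Taking the geometry's own level as the reference, from B3LYP-D3(BJ)/def2-SVP to M06-2X/6-31G(d)//B3LYP-D3(BJ)/def2-SVP the barrier, counted from the separated molecules, rises by 2.6 kcal/mol; both barriers are in electronic energy in the gas phase. On the same footing, from B3LYP-D3(BJ)/def2-SVP to M06-2X/def2-TZVP//B3LYP-D3(BJ)/def2-SVP the barrier, counted from the separated molecules, rises by 7.1 kcal/mol; both barriers are in electronic energy in the gas phase.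

That leaves where the step leads, the ring itself. The path has a -19.3 kcal/mol reaction energy in electronic energy between the minima at the two ends of the path at B3LYP-D3(BJ)/def2-SVP in the gas phase. It also has a -21.0 kcal/mol reaction energy in electronic energy between the minima at the two ends of the path at ωB97M-V/def2-TZVP//B3LYP-D3(BJ)/def2-SVP in the gas phase. The step shows a -27.1 kcal/mol reaction energy in electronic energy between the separate, relaxed molecules of the two sides at ωB97M-V/def2-TZVP//B3LYP-D3(BJ)/def2-SVP in the gas phase.

As for the reaction energy, the blind forecast of -17.0 kcal/mol for the reaction energy in electronic energy between the separate, relaxed molecules of the two sides at ωB97M-V/def2-TZVP//B3LYP-D3(BJ)/def2-SVP in the gas phase came out 10.1 kcal/mol too high.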